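In `CC[C:5]#[N+:9][N-:4]C.c1csc([CH:7]=[O:1])c1>>CC[C:5]1=[N:9][N:4](C)[C@H:7](c2cccs2)[O:1]1`, an ethyl group sits on C5 and a methyl group on N4, at the two ends of the nitrile imine, while a thiophene ring, joined through the carbon next to its sulfur, sits on C7, the carbonyl carbon of the aldehyde, which also bears one hydrogen. The step drawn here, read from left to right, is a 1,3-dipolar cycloaddition of a nitrile imine to a carbonyl group. The left side holds two separate molecules. The nitrile imine is an open chain of C5, N9 and N4, drawn with a triple bond C5-N9, a positive formal charge on N9 and a negative formal charge on N4. The aldehyde carries its oxygen O1 through the double bond O1-C7. The right side holds one molecule, with no formal charge on any atom, built on a five-membered ring of O1, C5, N9, N4 and C7. Two bonds are new in it: C5-O1 joins the nitrile carbon to the carbonyl oxygen, and N4-C7 joins the methyl-bearing nitrogen to the carbonyl carbon. No link between two atoms is gone from the drawing. C5-N9 is drawn as a double bond on the right, and O1-C7 drops to a single bond. C7 carries four different groups in the product and is drawn as a stereocentre with one configuration; the left side has no stereocentre. Throughout this class two molecules become one; everything here is at B3LYP-D3(BJ)/def2-SVP in the gas phase, the geometries and harmonic frequencies too; the two reaction energies told here are taken between the separate, relaxed molecules of the two sides, as the product side's energy less the reactant side's; 298.15 K, every species an ideal gas at 1 atm. A correction of +18.9 kcal/mol leads from this step's reaction energy of -51.3 kcal/mol in electronic energy to -32.4 kcal/mol in free energy. The entropy term alone comes to +15.5 kcal/mol: the product is one molecule where two moved and turned freely, and that motion is now vibration; beside the entropy term stands +3.4 kcal/mol of zero-point energy and thermal enthalpy. Over 22,021 computed steps of every class in which two molecules become one (up to 28 non-hydrogen atoms), the corrections have their median at +18.1 kcal/mol; +16.1 kcal/mol to +19.7 kcal/mol holds four in five; for a similar step of a class not counted here: add 18.1 kcal/mol to its electronic reaction energy; margin 2.0 kcal/mol. That count is mostly of cycloadditions, though, and a whole class of any kind can lie outside its margin, often at about 15 kcal/mol. +19.0 kcal/mol is the median correction of 67 counted steps of this one class; four in five of them lie from +17.7 kcal/mol to +20.1 kcal/mol; this step's own correction lies inside that range. Knowing the class sharpens the estimate: add 19.0 kcal/mol to the electronic reaction energy of a further step to reach the one in free energy, margin 1.3 kcal/mol, that range's farthest reach from its median; neither margin says how accurate a reaction energy is at this level: each measures the spread of the correction. Worked on this step, the rule by the count of molecules gives -33.2 kcal/mol; computed: -32.4 kcal/mol; 0.8 kcal/mol apart, inside the count's margin of 2.0 kcal/mol. By the class's median, -51.3 kcal/mol plus 19.0 kcal/mol, the estimate for this step is -32.3 kcal/mol: a gap of 0.1 kcal/mol to the computed -32.4 kcal/mol, inside the class's margin of 1.3 kcal/mol; the nearer estimate is the class's.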